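Two bonds have to be made in `N#CC[N:3]=[N+:4]=[N-:1].C[C:6](C=O)=[CH2:8]>>C[C@:6]1(C=O)[N:3](CC#N)[N:4]=[N:1][CH2:8]1`, N3-C6 and N1-C8, and none has to be broken outright. As drawn, from left to right, this step is a 1,3-dipolar cycloaddition of an azide to an alkene. The azide `N#CC[N:3]=[N+:4]=[N-:1]` is a chain of three nitrogens, N3, N4 and N1, with a formal positive charge on the central N4 and a formal negative charge on the terminal N1. N3 is the nitrogen that carries the substituent, a methylene group bearing a cyano group. The alkene `[CH2:8]=[C:6](C)C=O` is an unsaturated aldehyde: C8 is a methylene end, and C6 carries a methyl group and a formyl group. On the product side, `C[C@@:6]1(C=O)[CH2:8][N:1]=[N:4][N:3]1CC#N` is a neutral triazoline, a five-membered ring with the sequence N3, N4, N1, C8, C6. The new bond N3-C6 joins the substituted nitrogen of the azide to the substituted carbon of the alkene, and the new bond N1-C8 joins the terminal nitrogen to the methylene end. N3-N4 drops to a single bond, and C6-C8 drops to a single bond. In the product, C6 carries the methyl group, the formyl group, N3 and C8, and it is drawn with one configuration. N4 and N1 bear no formal charge there, and the double bond of the ring stands between them. Both levels are run on one set of geometries, from B3LYP-D3(BJ)/def2-SVP; a reaction energy is the difference between the separate, relaxed molecules of the two sides; electronic energies in the gas phase are used throughout. This step's reaction energy is -25.5 kcal/mol at B3LYP-D3(BJ)/def2-SVP and -28.5 kcal/mol at ωB97M-V/def2-TZVP; the shift is -3.0 kcal/mol. Among the 636 steps counted for this class, the shift has a median of -2.8 kcal/mol, eight of ten from -3.9 kcal/mol to -1.6 kcal/mol; this step, one of those counted, lies inside that span. As to a further step of the class, take 2.8 kcal/mol off its reaction energy at B3LYP-D3(BJ)/def2-SVP to estimate the one at ωB97M-V/def2-TZVP, usually to within 1.2 kcal/mol, that span's farthest reach from its median; what the margin covers is the shift's spread among the counted steps, not the error of either level. On this step: -25.5 kcal/mol less 2.8 kcal/mol gives -28.3 kcal/mol, against -28.5 kcal/mol at ωB97M-V/def2-TZVP; the two values lie 0.2 kcal/mol apart, inside the margin.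

How often such an estimate holds was counted on some computed cases of the class; for further cases it may hold less often.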